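Two new bonds have to be made in `C/[N+:5]([CH2-:6])=[CH:8]/C#N.CS[C:1]#[C:9]C>>CS[C:1]1=[C:9](C)[C@@H:8](C#N)[N:5](C)[CH2:6]1`: C8-C9 and C6-C1. The product holds every atom of both partners, so nothing leaves. One partner is a chain of three atoms, C6, N5 and C8. C6 is a methylene end with a formal negative charge. N5 carries a formal positive charge and a methyl group, and it is drawn with a double bond to C8, which bears one hydrogen and the cyano group. The other partner has a triple bond between C1 and C9: C1 carries the methylsulfanyl group and C9 carries a methyl group.

Each end of the chain meets one end of the triple bond. The methylene carbon C6 attaches to C1, the carbon that bears sulfur, and C8 attaches to C9, the carbon that bears the methyl group. This pairing places the cyano-bearing carbon next to the methyl-bearing carbon in the product, and the methylene carbon next to the sulfur-bearing carbon. C9-C1 drops to a double bond, and this double bond stands in the product between the two substituted carbons. N5 ends with three single bonds, to C6, C8 and its methyl group, and it carries no formal charge; the two opposite formal charges of the reactant are gone from the drawn product. C1, C9, C8, N5 and C6 close a five-membered ring, in which N5 is flanked by C6 and C8. C6 remains a methylene carbon, now lying between N5 and C1. C8 becomes a stereocentre that bears hydrogen, the cyano group, N5 and C9, and the product is drawn with one configuration there. The cyano group and the methyl group on sulfur come through unchanged. Both C8-C9 and C6-C1 form in the same step.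

Energies are electronic, at B3LYP-D3(BJ)/def2-SVP; the barrier is counted from the complex of the two partners; each number in a solvent rests on single points at the gas-phase geometries and is set against the gas phase; 0.5 kcal/mol or less counts as about the same. For the passage through the saddle point, the calculation finds a barrier of 8.7 kcal/mol in the gas phase. The conductor-like model raises the barrier by 0.2 kcal/mol in acetonitrile and leaves it unchanged to the tenth of a kcal/mol in toluene: both count as about the same as in the gas phase. SMD raises the barrier by 0.3 kcal/mol in acetonitrile and raises it by 0.2 kcal/mol in toluene: both count as about the same as in the gas phase. The conductor-like model and SMD lie within 0.5 kcal/mol of each other in the barrier, for each solvent. By charge is meant the IAO charge. The labelled atoms are C6, N5 and C8 of the chain and C1 and C9 of the triple bond; at them C8-C9 and C6-C1 form and C9-C1 drops to a double bond. Signs aside, the labelled atoms bear 0.12 e less charge at the transition state than at the reactant end of the path. Take 100 steps computed alike whose labelled atoms bear over 0.10 e less charge, signs aside, at the transition state: acetonitrile in the conductor-like model lowers the barrier in 31 of them, leaves it about the same in 36 and raises it in 33; this step is among the 36 with about the same barrier; in SMD acetonitrile leaves this step's barrier about the same.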